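In the nitrone `C/[CH:5]=[N+:8](/C)[O-:4]`, C5 carries a methyl group and one hydrogen and is doubly bonded to N8, which bears another methyl group and O4; as drawn, N8 holds a positive formal charge and O4 a negative one. In the imine `CS(=O)(=O)/[N:6]=[CH:3]/C`, C3 carries a methyl group and one hydrogen and is doubly bonded to N6, and N6 bears the methylsulfonyl group. The product is `CS(=O)(=O)[N:6]1[C@H:5](C)[N:8](C)[O:4][C@@H:3]1C`. As drawn, from left to right, this step is a 1,3-dipolar cycloaddition of a nitrone to an imine. The product is a five-membered ring holding one oxygen, two nitrogen and two carbon atoms. Two new bonds join the molecules: C5-N6 is a new bond between the nitrone carbon and the imine nitrogen, and O4-C3 is a new bond between the nitrone oxygen and the imine carbon. C5-N8 drops to a single bond, and N6-C3 drops to a single bond. The formal charges on N8 and O4 are gone in the product. N8 has three single bonds, to C5, O4 and its methyl group, and N6 has three single bonds, to C5, C3 and the sulfur atom. C3 and C5 each bear four different substituents, and both are drawn as stereocentres with defined configurations. The comparison is of electronic energies in the gas phase; a reaction energy is the difference between the separate, relaxed molecules of the two sides; the two levels differ in how the energy is computed, not in the structures: the geometries are those of B3LYP-D3(BJ)/def2-SVP. This step's reaction energy is -18.0 kcal/mol at B3LYP/def2-SVP and -28.2 kcal/mol at B3LYP-D3(BJ)/def2-SVP, a shift of -10.2 kcal/mol. For this class (73 counted steps), the median shift is -7.5 kcal/mol and eight of ten fall between -8.5 kcal/mol and -6.2 kcal/mol; this step, one of those counted, lies under that span. For a further step of this class, the class's rule gives that step's reaction energy at B3LYP-D3(BJ)/def2-SVP as the one at B3LYP/def2-SVP less 7.5 kcal/mol, give or take 1.3 kcal/mol, that span's farthest reach from its median; what the margin covers is the shift's spread among the counted steps, not the error of either level. Worked on this step, -18.0 kcal/mol less 7.5 kcal/mol makes -25.5 kcal/mol, where B3LYP-D3(BJ)/def2-SVP gives -28.2 kcal/mol, a gap of 2.7 kcal/mol, outside the margin.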